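What happens to the atoms in this step, and how high is its barrier?

Start with the drawing and with the groups on or next to the reacting atoms: `CC(=O)O/[CH:8]=[CH:2]/[CH:7]=[CH:6]/C.N#C[C:1]#[CH:5]>>CC(=O)O[C@H:8]1[CH:2]=[CH:7][C@@H:6](C)[CH:5]=[C:1]1C#N`.

The step drawn here, read from left to right, is a Diels-Alder reaction with an alkyne as the dienophile.

The diene `C/[CH:6]=[CH:7]/[CH:2]=[CH:8]/OC(C)=O` has its four diene carbons in the sequence C8, C2, C7, C6, with the double bonds C2-C8 and C6-C7 joined through the single bond C7-C2. Its two ends carry different groups. C8 bears one hydrogen and the oxygen of an ester group, the acetate, and C6 bears one hydrogen and a methyl group. The inner atoms C2 and C7 bear one hydrogen each.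

The alkyne `[CH:5]#[C:1]C#N` holds the triple bond C5-C1. C1 bears the cyano group, and C5 bears one hydrogen.

The drawing pairs the ends of the two molecules: C5 meets C6, and C1 meets C8. So the carbon with the cyano group ends up bonded to the carbon with the acetate oxygen. Two bonds form, C6-C5 and C8-C1. In the same step C7-C2 rises to a double bond, C6-C7 drops to a single bond, C2-C8 drops to a single bond, and the triple bond C5-C1 becomes a double bond. At the saddle point, C5, C1, C8, C2, C7 and C6 form a ring of six atoms.

New in `CC(=O)O[C@H:8]1[CH:2]=[CH:7][C@@H:6](C)[CH:5]=[C:1]1C#N` is a ring of six carbons holding the double bonds C7-C2 and C5-C1. C8 now bears the acetate oxygen and one hydrogen, C6 the methyl group and one hydrogen, and C1 the cyano group. C8 and C6 are both drawn as stereocentres.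

Both barriers are electronic energies in the gas phase, counted from the separated molecules, on geometries from B3LYP-D3(BJ)/def2-SVP.

-10.0 kcal/mol: by so much this step's barrier moves from B3LYP/def2-SVP, 18.1 kcal/mol, to B3LYP-D3(BJ)/def2-SVP, 8.1 kcal/mol.

In its class, 78 steps computed alike, the same change comes to -8.5 kcal/mol in the median and to between -9.8 kcal/mol and -7.3 kcal/mol in eight of ten: this step lies under the lower end of that span.

A next step of this class computed alike: its barrier at B3LYP/def2-SVP plus the class's median, give or take 1.3 kcal/mol, is what to expect at B3LYP-D3(BJ)/def2-SVP: it held in eight of ten or more of these steps.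

For this step the sum is 9.6 kcal/mol and the barrier at B3LYP-D3(BJ)/def2-SVP 8.1 kcal/mol: 1.5 kcal/mol apart, outside the allowance; taken as it is, the barrier at B3LYP/def2-SVP misses that at B3LYP-D3(BJ)/def2-SVP by 10.0 kcal/mol; this step is itself among the 78 steps counted. With the geometries unchanged, a better level, ωB97M-V/def2-TZVP, gives this step a barrier of 15.5 kcal/mol.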